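`C/[N+:4]([CH2-:5])=[CH:2]\[C:6](C)=O.c1cncc([C:3]#[CH:8])c1>>C[N:4]1[CH2:5][C:3](c2cccnc2)=[CH:8][C@H:2]1[C:6](C)=O`

`C[N+:4](=[CH2:2])[CH2-:5].c1cncc([C:3]#[CH:8])c1>>C[N:4]1[CH2:2][CH:8]=[C:3](c2cccnc2)[CH2:5]1`

The pair shown is made of two reactions of a single class: from left to right as drawn, a 1,3-dipolar cycloaddition of an azomethine ylide to an alkyne each time.

In the acetyl member and the hydrogen member alike, the left-hand side holds two molecules, and one of them is the same alkyne: C3 carries a pyridine ring, and C8 is its terminal carbon. The other molecule is in each case an ylide built on the chain C2, N4, C5, with a methyl group on N4, a double bond C2-N4, a formal positive charge on N4 and a formal negative charge on the methylene carbon C5. The right-hand side is one neutral molecule with a ring of five atoms: N4, C5, C3, C8 and C2. Two new bonds stand there, C2-C8 and C5-C3. No connection between two atoms is gone; what the left-hand side has and the right-hand side has not are the triple bond C8-C3, which is a double bond in the ring, and the double bond C2-N4, which is a single bond there. The changed group is the one on C2. In the acetyl member C2 carries an acetyl group, bonded through its carbonyl carbon C6, and a hydrogen atom; in the hydrogen member a second hydrogen atom stands in that position. On both sides of each reaction this group sits directly on C2, an atom whose bonds change, and on the right-hand side C2 is a ring atom bonded to N4 and C8.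

Only the level changes; the reaction energies stay electronic and in the gas phase; reactants and products keep the structures optimised at B3LYP-D3(BJ)/def2-SVP, at whichever level their energy is computed; one definition serves both members: right-hand side less left-hand side, taken between the separate, relaxed molecules of the two sides; which member has the lower, that is the more negative, reaction energy is said only for differences above 1.0 kcal/mol.

At B3LYP-D3(BJ)/def2-SVP the acetyl member shows a reaction energy of -71.3 kcal/mol, the hydrogen member one of -86.5 kcal/mol; the two differ by 15.2 kcal/mol, with the hydrogen member the lower.

The reaction energies at ωB97M-V/def2-TZVP are -75.6 kcal/mol (the acetyl member) and -87.7 kcal/mol (the hydrogen member); the hydrogen member's reaction energy is the lower of the two, by 12.1 kcal/mol.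

On paper, the hydrogen member's reaction forwards and the acetyl member's backwards add up to an exchange, whose energy is the hydrogen member's reaction energy less the acetyl member's.

The step from B3LYP-D3(BJ)/def2-SVP to ωB97M-V/def2-TZVP changes the reaction energy of the acetyl member by -4.3 kcal/mol and that of the hydrogen member by -1.2 kcal/mol; the difference was -15.2 kcal/mol and becomes -12.1 kcal/mol: a change of 3.1 kcal/mol.

In this class, where 545 pairs of 374 reactions are counted, a reaction energy shifts by 3.6 kcal/mol in the median, a difference by 0.8 kcal/mol (sizes only); eight in ten differences change by 1.9 kcal/mol at most; 468 pairs can be ranked at B3LYP-D3(BJ)/def2-SVP, and at ωB97M-V/def2-TZVP the ranking is unchanged in 447, reversed in none and lost, as too close, in 21; that count includes this pair.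

If the pair is a new one of this class, no correction is applied: the difference at B3LYP-D3(BJ)/def2-SVP is taken over at ωB97M-V/def2-TZVP, and eight times out of ten that misses by 1.9 kcal/mol or less; in 447 of the 468 ranked pairs the lower member stays the same; for a single reaction energy the median shift is 3.6 kcal/mol, two times the difference's 0.8 kcal/mol or more; the accuracy of either level is not what these counts test.

In this pair the difference changes by 3.1 kcal/mol, outside the rule's 1.9 kcal/mol; at B3LYP-D3(BJ)/def2-SVP as at ωB97M-V/def2-TZVP, the lower reaction energy belongs to the hydrogen member.

How often such an estimate holds was counted on some computed cases of the class; for further cases it may hold less often.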